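How far along its path does the saddle point of the step `F[C:9](=[CH2:6])[CH:4]=[O:8].C1[CH:1]=[CH:2]1>>F[C:9]1=[CH:4][O:8][C@@H:2]2C[C@@H:1]2[CH2:6]1` lie, and where does that place the step among others of its class?

Two bonds have to be made, C6-C1 and O8-C2, and none has to be broken outright. Three bonds each drop to a single bond: C6-C9, C4-O8 and C1-C2. C9-C4 rises to a double bond.

The molecule on the left, `C=C(F)C=O`, is a propenal with fluorine on its central carbon. Its partner, `[CH:2]1=[CH:1]C1`, is cyclopropene. The product, `F[C:9]1=[CH:4][O:8][C@@H:2]2C[C@@H:1]2[CH2:6]1`, holds a six-membered ring with one oxygen in it, and this ring is fused along C1-C2 to a three-membered ring.

As drawn, from left to right, this step is a hetero-Diels-Alder reaction of a heterodiene with an alkene.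

The heterodiene is the four-atom chain C6, C9, C4, O8. C6 is a methylene end with two hydrogens and no other group. C9 carries the fluorine, which is the one substituent other than hydrogen on the chain. The fluorine therefore stands on an inner atom of the chain, directly beside C6. C4 is the aldehyde carbon and carries one hydrogen. O8 is the oxygen end and carries nothing further.

The alkene is the pair C1 and C2. Each of these atoms carries one hydrogen, and both are bonded to the same unlabelled methylene carbon, which closes the three-membered ring. As drawn, C1 and C2 bear the same groups. The two ends of the heterodiene differ, though: C6 is a carbon and O8 an oxygen. C1 meets C6, giving a new carbon-carbon bond, and C2 meets O8, giving a new carbon-oxygen bond.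

In the product, C9 still bears the fluorine and is doubly bonded to C4. O8 links C4 to C2 as an enol ether oxygen. C6 is a methylene group between C9 and C1, and the unlabelled methylene carbon still bridges C1 and C2. At the saddle point the reacting atoms form a ring of six atoms, and the arrangement is exo.

How far a bond has come means the share that it has made of its change in Wiberg bond order between the path's two ends; energies are electronic, at B3LYP-D3(BJ)/def2-SVP, in the gas phase, counted from the complex of the two partners. 14.8 kcal/mol up to the saddle point, -50.9 kcal/mol from end to end of the path. At the saddle point C6-C1 measures 2.14 Å (bond order 0.36) and O8-C2 measures 2.25 Å (bond order 0.22). 29%: so far, on the mean, the two forming bonds have come at the saddle point; over 165 steps of the class, computed alike, the median is 35%, and the middle eight tenths run from 28% to 42%: this step lies at the lower edge of that span, within a point of its end. Cut in two at their median reaction energy, -29.0 kcal/mol, these steps part so: the more downhill half has its saddle points at a median of 30%, the other half at 39%: in this class the bonds have come less far at the saddle points of the more downhill steps; this step is of the more downhill half. Three classes computed alike, in the order of their median reaction energies, each with that median and with the median of how far the bonds have come at its saddle points: a diimide reduction of an alkene, 222 steps: -71.4 kcal/mol, 21%; this step's class, 165 steps: -29.0 kcal/mol, 35%; a Nazarov cyclisation, 34 steps: -2.8 kcal/mol, 45%. In 63 of every 100 steps of this step's class the bond that stands in C6-C1's place is further along at the saddle point than the one in O8-C2's, in 0 the other way round; in 37 the two are level or no call can be made; for this step no call can be made. In this step's class the bonds have come within 7 points of the class's median in eight of ten or more of the steps: so much to allow for on a next step of the class; less far the more downhill that next step is.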